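Question: which bonds have to be made and broken in `c1ccc([C:9](c2ccccn2)=[O+:5][O-:1])nc1.[NH3:6]>>c1ccc([C:9](c2ccccn2)([O:5][OH:1])[NH2:6])nc1`, and what stands at the reacting atoms on each side?

C9-N6 and O1-H6 form, and N6-H6 breaks. The step drawn here, read from left to right, is an addition of an N-H bond across a carbonyl oxide.

The left side holds two molecules. One is the carbonyl oxide, in which C9 carries a double bond to O5 and O5 is bonded to O1. The drawing gives O5 a formal positive charge and O1 a formal negative charge. C9 bears no hydrogen atom; its two remaining neighbours are the carbons of two pyridine rings, each ring six-membered and each joined to C9 through the ring carbon next to the ring nitrogen. The other molecule is ammonia, in which N6 carries three hydrogen atoms, H6 among them, and no formal charge.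

The right side holds one molecule, which contains every atom of the two on the left, and none of its atoms carries a formal charge. C9 now has four neighbours, each joined by a single bond: N6, O5 and the two ring carbons. C9-O5 drops to a single bond. N6 is now an amino group on C9, with two hydrogen atoms. O5 and O1 form a hydroperoxy group on the same carbon, with O5 attached to C9 and the former H6 on O1.

Both levels are run on one set of geometries, from B3LYP-D3(BJ)/def2-SVP; by reaction energy is meant the difference between the separate, relaxed molecules of the two sides; the comparison is of electronic energies in the gas phase. From B3LYP/def2-SVP to B3LYP-D3(BJ)/def2-SVP this step's reaction energy goes from -43.4 kcal/mol to -48.7 kcal/mol: a shift of -5.3 kcal/mol. For this class (41 counted steps), the same change of level shifts the reaction energy by -6.8 kcal/mol in the median, by -8.6 kcal/mol to -5.0 kcal/mol in eight of ten; this step is among those counted and lies inside that span. With a further step of this class in hand, take 6.8 kcal/mol off its reaction energy at B3LYP/def2-SVP to estimate the one at B3LYP-D3(BJ)/def2-SVP, usually to within 1.8 kcal/mol, as far as that span reaches from the median; that margin is on the change of level alone. This step by the rule: -43.4 kcal/mol less 6.8 kcal/mol comes to -50.2 kcal/mol; the value computed at B3LYP-D3(BJ)/def2-SVP is -48.7 kcal/mol; the difference, 1.5 kcal/mol, is inside the margin; without the median shift the two values lie 5.3 kcal/mol apart.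

How often such an estimate holds was counted on some computed cases of the class; for further cases it may hold less often.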